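At the reactant end of the path, before any bond has started to change, there is one molecule, a ring with sulfur in it. The whole step as drawn is `O=[S:8]1(=O)[CH2:6][CH:7]=[CH:1][C:10](c2ccoc2)=[CH:2][CH2:5]1>>O=[S:8]=O.c1cc(/[C:10](=[CH:1]/[CH:7]=[CH2:6])[CH:2]=[CH2:5])co1`.

The step drawn here, read from left to right, is a cheletropic loss of sulfur dioxide from a 2,7-dihydrothiepine 1,1-dioxide to a hexa-1,3,5-triene whose middle double bond is cis along the chain.

What does the ring consist of? Going round from sulfur, it runs S8, C6, C7, C1, C10, C2, C5 and back to S8: seven ring atoms, one sulfur and six carbons. S8 carries two oxygens, each drawn with a double bond, and its two ring neighbours are the methylene carbons C6 and C5. Two carbon-carbon double bonds lie in the ring, C7-C1 and C10-C2, and a single bond joins C1 to C10.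

Which bonds break? Two of them, C6-S8 and C5-S8, and both end at the sulfur. In the drawing, S8 departs with its two oxygens as `O=S=O`. No new sigma bond appears anywhere between atoms that were apart in the ring.

What becomes of the six carbons? They stay linked in the same sequence, now as an open chain, `[CH2:6]=[CH:7]/[CH:1]=[C:10](\[CH:2]=[CH2:5])c1ccoc1`, with C6 and C5 as its two methylene ends. C6-C7 rises to a double bond. C1-C10 rises to a double bond. C2-C5 rises to a double bond. C7-C1 drops to a single bond. C10-C2 drops to a single bond. Every carbon of the chain keeps the hydrogens it has in the ring.

What stands on and next to the reacting atoms? C6 and C5 each bear two hydrogens and no other group. C7, the neighbour of C6, bears one hydrogen, and so does C2, the neighbour of C5. C1 also bears one hydrogen. The one substituent of the ring sits on C10: a furan ring, bound through a ring carbon that is not adjacent to the furan oxygen.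

How do the two ends of the ring compare as drawn? C10 is joined to C2, and C2 to C5, so two bonds separate the furan-bearing carbon from C5. From C10 to C6 the way runs through C1 and C7, which makes three bonds. The two methylene carbons therefore differ in their surroundings, and the two bonds to sulfur are different bonds. The furan ring is drawn alike on both sides of the reaction.

Counted from the minimum at the reactant end of the path, the energies are electronic, at B3LYP-D3(BJ)/def2-SVP in the gas phase; how far a bond has come is measured by the share made of its change in Wiberg bond order from end to end of the path. 19.2 kcal/mol is the barrier, +11.5 kcal/mol the reaction energy. At the saddle point C6-S8 measures 2.22 Å (bond order 0.36) and C5-S8 measures 2.54 Å (bond order 0.19).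

64%: so far, on the mean, the two breaking bonds have come at the saddle point; over 106 steps of the class, computed alike, the median is 64%, and the middle eight tenths run from 59% to 67%: this step lies inside that span. These steps split at their median reaction energy, +12.3 kcal/mol: the less uphill half has its saddle points at a median of 63%, the other half at 65%: 2 points apart, the less uphill half the less far along, but step by step the tie is weak (a correlation of +0.47 between reaction energy and progress; under +0.50): in this class the two halves do not part clearly; this step is of the less uphill half. Beside two other classes computed alike, from the most downhill on, each with its median reaction energy and the median of how far the bonds have come at its saddle points: a retro-Diels-Alder loss of dinitrogen from the bicyclic adduct of an azine and an alkene, 376 steps: -35.3 kcal/mol, 39%; a gas-phase addition of the O-H bond of a single water or alcohol molecule across a carbonyl oxide, 79 steps: -31.0 kcal/mol, 27%; this step's class, 106 steps: +12.3 kcal/mol, 64%. A next step of this step's class has 5 points to allow for around the class's median: eight of ten or more of its steps keep within that. With the geometries unchanged, a better level, ωB97M-V/def2-TZVP, gives this step a barrier of 36.7 kcal/mol and a reaction energy of +22.6 kcal/mol. At ωB97M-V/def2-TZVP the median reaction energy for this step's class would be about +22 kcal/mol in place of +12.3 kcal/mol.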